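I begin with what the forecaster could see. It had the structures, the bonds that change, the level and the medium. It had no number from the calculation. I write out the reaction: `c1c(-c2ccccc2)[c:3]([Cl:1])ncc1OC[C@@H]1CCN1.c1[n-:5]ccc1>>[Cl-:1].c1cccc(c1)-c1cc(OC[C@H]2NCC2)cn[c:3]1-[n:5]1cccc1`.

In kind, the step is an attack of an anion on an aromatic carbon that bears a halogen.

I read the drawing. C3 sits in a six-membered ring, next to the ring nitrogen, and bears Cl1. The other neighbour of C3 bears a phenyl group. The ring carbon opposite C3 bears an oxygen, and a methylene group links that oxygen to a four-membered ring holding a nitrogen. N5 is the charged nitrogen of the five-membered ring. C3-N5 forms. Cl1-C3 breaks.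

Now the forecaster's reasoning. The forecaster reasoned that only the ring nitrogen would help the ring carry a negative charge. It reasoned that an anionic adduct would be poorly stabilised. The forecaster concluded that one concerted step was likely. The forecaster judged the pyrrolide to be a moderate nucleophile. The forecaster thought the attraction between the two partners would be partly lost as the anion moved to C3. That loss should raise the barrier. The forecaster pictured a fairly central transition state with C3 close to tetrahedral. The forecaster expected C3-N5 to be substantially formed but longer than a normal bond from an aryl carbon to nitrogen. The forecaster expected Cl1-C3 to be moderately stretched beyond its usual length.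

I turn to the calculation. The zero is the partners' complex, in gas-phase free energy (1 atm, 298 K, low modes after Grimme), if nothing else is said. The source of coordinates and energies is a neural network potential named OrbMol v2.

I want the height of the step. The computation yields a barrier of 25.9 kcal/mol. The blind forecast of 17.0 kcal/mol for the barrier lies 8.9 kcal/mol under the calculated value. For the step as a whole I note a reaction energy that comes to -20.2 kcal/mol between the path's two minima, with the products still together as one complex. One starting conformer underlies the barrier.

Geometry next. GFN2-xTB gave both the charges and the Wiberg bond orders.

I take the forming bond. The optimised structure shows a bond order of 0.39 for C3-N5 at the saddle point. I set a C3-N5 distance of 1.42 Å at the product end of the path beside C3-N5 measuring 2.01 Å at the transition state. The guess of 1.80 Å for C3-N5 is 0.21 Å shorter than the calculated value.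

Now I take the breaking bond. The same structure has a bond order of 0.90 for Cl1-C3. I set a Cl1-C3 distance of 1.76 Å at the reactant end beside Cl1-C3 at 1.79 Å at the saddle. The forecast of 2.12 Å for Cl1-C3 is 0.33 Å longer than the calculated value. The potential was fitted to ωB97M-V in def2-TZVPD. A fit to DFT on similar steps lowered the energy of the saddle point by three tenths of a kcal/mol.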